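The bonds to be made and broken can be read from the reaction as drawn, `c1ccc([C:7]2=[CH:3][CH2:8]C[CH2:9]2)nc1>>c1ccc([C:7]2=[CH:9]C[CH:8]=[CH:3]2)nc1.[H][H]`: H9-C9 and C8-H8 break, and H9-H8 forms. Those three bonds involve hydrogen; the other three changes lie in the carbon frame. C9-C7 rises to a double bond, C3-C8 rises to a double bond, and C7-C3 drops to a single bond. The five-membered ring stays closed on both sides, and its one unlabelled carbon, which stands between C8 and C9, keeps both of its hydrogens. The pyridine ring on C7 takes part in none of these changes. C9 gives up H9, C8 gives up H8, and the two hydrogens leave as one molecule. The step drawn here, read from left to right, is a loss of dihydrogen from a five-membered ring (a 1,4-elimination across the ring).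

The saddle point of this step and the minima on both sides were optimised at B3LYP-D3(BJ)/def2-SVP; every other level in this discussion is a single point on those same geometries. Three questions are open. How high does the saddle point stand above the reactant? How far does that height differ from one level to another? And what separates the two sides themselves in energy?

Unless something else is named, an energy here is an electronic energy at B3LYP-D3(BJ)/def2-SVP in the gas phase, and a barrier is counted from the reactant at its lowest located minimum. For the level of the optimisation, the calculation gives a 61.1 kcal/mol barrier in electronic energy above the reactant at its lowest located minimum at B3LYP-D3(BJ)/def2-SVP in the gas phase. The first single point exchanges one basis set for another and returns a 64.0 kcal/mol barrier in electronic energy above the reactant at its lowest located minimum at B3LYP-D3(BJ)/6-31G(d)//B3LYP-D3(BJ)/def2-SVP in the gas phase. Keeping that basis set and taking a different functional, the next single point yields a 67.8 kcal/mol barrier in electronic energy above the reactant at its lowest located minimum at M06-2X/6-31G(d)//B3LYP-D3(BJ)/def2-SVP in the gas phase. The remaining single point differs from the level of the optimisation in both functional and basis set, and it comes to a 66.7 kcal/mol barrier in electronic energy above the reactant at its lowest located minimum at ωB97X-D/6-311+G(d,p)//B3LYP-D3(BJ)/def2-SVP in the gas phase.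

Now the reaction energies, which set the reactant against the product ring `C1=CC(c2ccccn2)=CC1` plus `[H][H]`. Between these two sides the calculation places a 33.1 kcal/mol reaction energy in electronic energy between the separate, relaxed molecules of the two sides at B3LYP-D3(BJ)/def2-SVP in the gas phase. The single point with the exchanged basis set returns a 33.8 kcal/mol reaction energy in electronic energy between the separate, relaxed molecules of the two sides at B3LYP-D3(BJ)/6-31G(d)//B3LYP-D3(BJ)/def2-SVP in the gas phase. With the other functional on that basis set, the figure is a 36.0 kcal/mol reaction energy in electronic energy between the separate, relaxed molecules of the two sides at M06-2X/6-31G(d)//B3LYP-D3(BJ)/def2-SVP in the gas phase. The remaining single point yields a 35.0 kcal/mol reaction energy in electronic energy between the separate, relaxed molecules of the two sides at ωB97X-D/6-311+G(d,p)//B3LYP-D3(BJ)/def2-SVP in the gas phase.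

The barriers can now be set beside the level of the optimisation, one at a time and in the same order. With the basis set exchanged, set against B3LYP-D3(BJ)/def2-SVP, B3LYP-D3(BJ)/6-31G(d)//B3LYP-D3(BJ)/def2-SVP raises the barrier, counted from the reactant at its lowest located minimum, by 2.9 kcal/mol, both in electronic energy in the gas phase. On that basis set with the other functional, set against B3LYP-D3(BJ)/def2-SVP, M06-2X/6-31G(d)//B3LYP-D3(BJ)/def2-SVP raises the barrier, counted from the reactant at its lowest located minimum, by 6.7 kcal/mol, both in electronic energy in the gas phase. For the single point that exchanges both, set against B3LYP-D3(BJ)/def2-SVP, ωB97X-D/6-311+G(d,p)//B3LYP-D3(BJ)/def2-SVP raises the barrier, counted from the reactant at its lowest located minimum, by 5.6 kcal/mol, both in electronic energy in the gas phase.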